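`C[CH:9]1O[CH:5]=[CH:6][NH:7][CH:4]1N`

C9-C5 has to be made and C4-C9 has to be broken, and you can read both off this reaction: `C[CH:9]1O[CH:5]=[CH:6][NH:7][CH:4]1N>>C[C@@H:9]1O[C@@H:5]1/[CH:6]=[NH+:7]\[CH-:4]N`. The steps classed with this one are steps that start from one molecule, taken from a public data set and computed anew; they share one pattern of bonds with it: a carbon-carbon bond forms, a carbon-carbon bond breaks, a carbon-nitrogen single bond becomes a double bond and a carbon-carbon double bond becomes a single bond. The class takes in which changing bonds share an atom and leaves out all else in a structure; in size the members go up to 9 non-hydrogen atoms.

What are you looking at on the left? The reactant is a neutral six-membered ring of C9, an oxygen, C5, C6, N7 and C4, with the ring's one double bond between C5 and C6. What sits at the reacting atoms? C9 bears a methyl group and a hydrogen, and C4 bears an amino group and a hydrogen. C5 bears the ring oxygen and a hydrogen, C6 bears a hydrogen, and N7 bears a hydrogen as well. Now, what happens to this ring? C9-C5 forms between the two carbons on the oxygen, and C4-C9 breaks, which opens the six-membered ring. C5-C6 drops to a single bond. What do you get on the right? The product has a new three-membered ring of C9, the oxygen and C5, and C5 carries an open chain. In that chain, N7 bears a formal positive charge and a double bond to C6, and C4 bears a formal negative charge beside its amino group.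

Barriers from the minimum at the reactant end of the path, in electronic energy, in the gas phase, on geometries optimised at B3LYP-D3(BJ)/def2-SVP. 84.9 kcal/mol at B3LYP/def2-SVP, 86.1 kcal/mol at B3LYP-D3(BJ)/def2-SVP: this step's barrier moves by +1.2 kcal/mol between the two. Of its class 38 steps are computed alike: for them that move has a median of -1.1 kcal/mol, and eight of ten lie between -2.3 kcal/mol and +0.2 kcal/mol: this step lies over the upper end of that span. A median move of -1.1 kcal/mol is less than the scatter around it: the allowance counts for more than the median; what carries over to a next step computed alike is the barrier at B3LYP/def2-SVP plus the class's median, with an allowance of 1.3 kcal/mol, as an estimate of the barrier at B3LYP-D3(BJ)/def2-SVP: eight of ten or more of the counted steps lay inside. Taken as it is, this step's barrier at B3LYP/def2-SVP misses the one at B3LYP-D3(BJ)/def2-SVP by 1.2 kcal/mol; adding the median gives 83.8 kcal/mol and leaves 2.3 kcal/mol: outside the allowance; on this step the median added makes the miss larger, not smaller. This step is one of the 38 steps counted.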